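A: Begin with what the forecaster could see: the drawn structures, the list of bonds that change, the level and the medium. It saw no number of the calculation. The reaction on its desk was `C[SiH:6](C)[C@H:9]1[CH:1]=[CH:3][CH:7]=[C:5]1C=O>>C[SiH:6](C)[C@@H:1]1[CH:9]=[C:5](C=O)[CH:7]=[CH:3]1`.

B: Read the drawing for me. What is bonded to what?

A: Both sides have a five-membered carbon ring. On the left, C9 is the saturated ring carbon and carries the silyl group through Si6, and that silicon also bears two methyl groups and a hydrogen. C9 has C1 and C5 as ring neighbours, and C5 carries the formyl group. C1-C3 and C7-C5 are drawn double. On the right, Si6 sits on C1, the formyl group is still on C5, and the double bonds are C9-C5 and C3-C7.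

B: So Si6-C9 breaks and Si6-C1 forms. C9-C5 and C3-C7 rise to a double bond, and C1-C3 and C7-C5 drop to a single bond.

A: As drawn, from left to right, this step is a [1,5]-sigmatropic shift of a silyl group around a cyclopentadiene ring.

B: What picture of the transition state did the forecaster draw from that?

A: The forecaster pictured the silicon bridging the ring edge roughly midway between C9 and C1. It reasoned that a large, polarisable and electropositive silicon atom should make such a bridge cheap. It expected partial positive character on the migrating group and partial anion character on the ring.

B: And the formyl group on C5?

A: The forecaster reasoned that it should stabilise the anion-like ring and ease the shift. It expected the group to stay conjugated with the ring throughout.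

B: What about the position of the saddle point between the two ends?

A: The forecaster judged the two ends to be of similar conjugative quality, so the step should be close to thermoneutral. It inferred a central transition state that should be essentially symmetric. It expected both partial silicon-carbon bonds to be stretched, with the breaking one marginally shorter than the forming one.

B: Now the calculation. What happens to the bond that breaks?

A: The calculation has an Si6-C9 distance of 1.95 Å at the reactant end of the path and an Si6-C9 distance of 2.21 Å at the transition state. The forecast of 2.22 Å for Si6-C9 was 0.01 Å too long, which counts as a hit.

B: And the other contact?

A: The optimised structures show an Si6-C1 distance of 1.95 Å at the product end of the path and an Si6-C1 distance of 2.22 Å at the transition state. The forecast of 2.25 Å for Si6-C1 was 0.03 Å too long, which counts as a hit.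

B: How high is the saddle point?

A: Energies are given in electronic energy at ωB97M-V/def2-TZVP//B3LYP-D3(BJ)/def2-SVP in the gas phase, unless something else is named, and a barrier is counted from the minimum at the reactant end of the path. The computed step has a barrier of 13.0 kcal/mol in electronic energy above the minimum at the reactant end of the path at ωB97M-V/def2-TZVP//B3LYP-D3(BJ)/def2-SVP in the gas phase. The blind forecast of 14.0 kcal/mol for the barrier in electronic energy above the minimum at the reactant end of the path at ωB97M-V/def2-TZVP//B3LYP-D3(BJ)/def2-SVP in the gas phase was 1.0 kcal/mol too high, which counts as a hit.

B: How many stages does the path have?

A: The path has a single stage.

B: How far have the four ring bonds moved at the saddle point?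

A: Bond orders are Wiberg bond orders in the IAO basis and charges are IAO charges, at B3LYP-D3(BJ)/def2-SVP. The ring answers with a C9-C5 bond order of 1.27 at the transition state and a C3-C7 bond order of 1.48. Its other pair comes with a C1-C3 bond order of 1.32 and a C7-C5 bond order of 1.35.

B: And the two contacts to silicon?

A: They carry an Si6-C1 bond order of 0.38 and an Si6-C9 bond order of 0.38.

B: Does charge shift on the three atoms of the bridge?

A: C9 shows a charge of -0.36 e on C9 at the reactant end of the path and a charge of -0.22 e on C9 at the transition state. C1 carries a charge of -0.12 e on C1 at the reactant end of the path and a charge of -0.22 e on C1 at the transition state. Si6 has a charge of 0.98 e on Si6 at the reactant end of the path and a charge of 1.00 e on Si6 at the transition state.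

B: Where does that leave the transition state between the two ends?

A: Si6-C9 has made 52% of its change in bond order, and Si6-C1 has made 49% of its change in bond order. The two forming and breaking bonds have made 50% of their change in bond order on average, with a synchronicity of 0.97 at the transition state. The blind forecast that the transition state would be central holds: the transition state is central.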